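The question is how high the barrier of the step below stands, and how its number depends on the kind of energy, the level of theory and the medium.

In `CC(C)/[CH:4]=[S+:3]/[O-:6].c1cc([CH:5]=[CH2:9])cs1>>CC(C)[C@@H:4]1[S:3][O:6][CH2:9][C@H:5]1c1ccsc1`, C4 bears the isopropyl group and a hydrogen and is bonded to S3, which is bonded to O6. S3 carries the formal positive charge and O6 the formal negative one. On the other partner, C5 bears the thiophene ring and C9 is the methylene end of the alkene.

The step drawn here, read from left to right, is a 1,3-dipolar cycloaddition of a sulfine (a thiocarbonyl oxide) to an alkene.

C4-C5 forms and O6-C9 forms. C4-S3 drops to a single bond. C5-C9 drops to a single bond. The product holds a five-membered ring of C4, S3, O6, C9 and C5.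

The forecaster judged the sulfine a moderate dipole because its carbon-sulfur pi bond should be weak and only slightly polar. The forecaster thought the alkene only mildly activated by conjugation. From these two points it inferred a figure for the barrier. The forecaster reasoned that two pi bonds would be traded for two sigma bonds. It expected energy to be released, but it thought the weak sulfur-oxygen single bond and the lost conjugation between the vinyl group and the thiophene would reduce the amount.

Now the numbers of the calculation: energies are given in electronic energy at ωB97M-V/def2-TZVP//B3LYP-D3(BJ)/def2-SVP in the gas phase, unless something else is named, and a barrier is counted from the separated molecules. The path computed for this step runs through the exo saddle point. The calculation gives a 19.9 kcal/mol barrier in electronic energy above the separated molecules at ωB97M-V/def2-TZVP//B3LYP-D3(BJ)/def2-SVP in the gas phase.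

The blind forecast of 18.0 kcal/mol for the barrier in electronic energy above the separated molecules at ωB97M-V/def2-TZVP//B3LYP-D3(BJ)/def2-SVP in the gas phase lies 1.9 kcal/mol under the calculated value and counts as a hit.

That is one figure for one saddle point, and the kind of energy comes next. Zero-point energy is the vibrational energy that a molecule retains in its lowest quantum state. With that term the step has a 21.4 kcal/mol barrier in electronic energy with zero-point energy above the separated molecules at ωB97M-V/def2-TZVP//B3LYP-D3(BJ)/def2-SVP in the gas phase. Enthalpy brings a 20.8 kcal/mol barrier in enthalpy above the separated molecules at ωB97M-V/def2-TZVP//B3LYP-D3(BJ)/def2-SVP in the gas phase. The harmonic treatment then shows a 34.5 kcal/mol barrier in free energy (harmonic, 1 atm) above the separated molecules at ωB97M-V/def2-TZVP//B3LYP-D3(BJ)/def2-SVP in the gas phase. Treating the low modes after Grimme yields a 35.5 kcal/mol barrier in free energy (low modes after Grimme, 1 atm) above the separated molecules at ωB97M-V/def2-TZVP//B3LYP-D3(BJ)/def2-SVP in the gas phase. The other standard state leaves a 32.6 kcal/mol barrier in free energy (harmonic, 1 M) above the separated molecules at ωB97M-V/def2-TZVP//B3LYP-D3(BJ)/def2-SVP in the gas phase and a 33.6 kcal/mol barrier in free energy (low modes after Grimme, 1 M) above the separated molecules at ωB97M-V/def2-TZVP//B3LYP-D3(BJ)/def2-SVP in the gas phase.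

The method can be changed while the structures stay put: with the saddle point and the minima on both sides kept as optimised at B3LYP-D3(BJ)/def2-SVP, the barrier in electronic energy above the separated molecules in the gas phase comes to 8.6 kcal/mol at B3LYP-D3(BJ)/def2-SVP, 13.4 kcal/mol at M06-2X/6-311+G(d,p), 13.5 kcal/mol at ωB97X-D/def2-SVP and 19.9 kcal/mol at ωB97M-V/def2-TZVP. As separate moves, going from B3LYP-D3(BJ)/def2-SVP to M06-2X/6-311+G(d,p)//B3LYP-D3(BJ)/def2-SVP, in electronic energy in the gas phase, raises the barrier, counted from the separated molecules, by 4.8 kcal/mol, and going from B3LYP-D3(BJ)/def2-SVP to ωB97X-D/def2-SVP//B3LYP-D3(BJ)/def2-SVP, in electronic energy in the gas phase, raises the barrier, counted from the separated molecules, by 4.9 kcal/mol.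

Continuum models of the medium come last: going from the gas phase to a conductor-like polarizable continuum model of acetonitrile at B3LYP-D3(BJ)/def2-SVP, in electronic energy, raises the barrier, counted from the separated molecules, by 3.0 kcal/mol, and going from the gas phase to the SMD (solvation model based on density) continuum model of acetonitrile at B3LYP-D3(BJ)/def2-SVP, in electronic energy, raises the barrier, counted from the separated molecules, by 2.6 kcal/mol. For the other medium, going from the gas phase to a conductor-like polarizable continuum model of toluene at B3LYP-D3(BJ)/def2-SVP, in electronic energy, raises the barrier, counted from the separated molecules, by 1.6 kcal/mol, and going from the gas phase to the SMD (solvation model based on density) continuum model of toluene at B3LYP-D3(BJ)/def2-SVP, in electronic energy, raises the barrier, counted from the separated molecules, by 1.7 kcal/mol.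

What remains is where the step leads. The step closes with a reaction energy of -26.9 kcal/mol in electronic energy between the minima at the two ends of the path at ωB97M-V/def2-TZVP//B3LYP-D3(BJ)/def2-SVP in the gas phase. The geometry's own method reports a reaction energy of -31.6 kcal/mol in electronic energy between the minima at the two ends of the path at B3LYP-D3(BJ)/def2-SVP in the gas phase. The calculation also has a reaction energy of -33.8 kcal/mol in electronic energy between the separate, relaxed molecules of the two sides at ωB97M-V/def2-TZVP//B3LYP-D3(BJ)/def2-SVP in the gas phase.

The blind forecast of -26.0 kcal/mol for the reaction energy in electronic energy between the separate, relaxed molecules of the two sides at ωB97M-V/def2-TZVP//B3LYP-D3(BJ)/def2-SVP in the gas phase lies 7.8 kcal/mol over the calculated value.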